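`CC[C:4](C(=[OH+])/[CH:3]=[CH:1]/C)=[CH2:9]`

Which bonds have to be made and broken among C9, C1, C3 and C4 in `CC[C:4](C(=[OH+])/[CH:3]=[CH:1]/C)=[CH2:9]>>CC[C+:4]1C(O)=[CH:3][C@H:1](C)[CH2:9]1`? As drawn, from left to right, this step is a Nazarov cyclisation. One bond has to be made, C9-C1, and none is broken outright: C9-C4 drops to a single bond, and C3-C1 drops to a single bond. What do you have in the reactant? It is a cation. A central carbon carries a protonated carbonyl oxygen, the formal positive charge stands on that oxygen, and an alkene lies on either side of this carbon. On one side you find C4, which holds an ethyl group and a double bond to the terminal methylene carbon C9. On the other side you find C3, which holds one hydrogen and a double bond to C1. C1 in turn holds one hydrogen and a methyl group, and this double bond is drawn trans. Count along the chain from C9 through C4, the central carbon and C3 to C1: you pass five carbons, and C9 and C1 are its two ends. What is new in the product? It holds a five-membered carbon ring. The closing bond is C9-C1: C9 is now a ring methylene, and C1 is a stereocentre bearing its hydrogen and its methyl group. The formal positive charge now stands on C4, beside its ethyl group. The oxygen is a neutral hydroxyl group, and the carbon holding it has a double bond to C3. Barriers from the reactant at its lowest located minimum, in electronic energy, in the gas phase, on geometries optimised at B3LYP-D3(BJ)/def2-SVP. Between B3LYP/def2-SVP and B3LYP-D3(BJ)/def2-SVP this step's barrier moves by -1.4 kcal/mol: from 18.0 kcal/mol to 16.6 kcal/mol. That move has a median of -1.4 kcal/mol in its class (133 steps computed alike) and runs from -2.2 kcal/mol to -0.6 kcal/mol in eight of ten: this step lies inside that span. What to allow for on a next step of this class computed alike: 0.8 kcal/mol around the barrier at B3LYP/def2-SVP with the class's median added, as in eight of ten or more of these steps. On this step itself 18.0 kcal/mol with the median added gives 16.6 kcal/mol, 0.0 kcal/mol from the 16.6 kcal/mol at B3LYP-D3(BJ)/def2-SVP: within that allowance; without the median added the miss is 1.4 kcal/mol; this step is itself among the 133 steps counted.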